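Chlorine, a difluoromethyl group and a carbonyl oxygen sit on or next to the reacting atoms of `O=[C:5]1[CH:6]=[C:8](C(F)F)[C@H:9]1Cl>>O=[C:5]=[CH:6]/[C:8](C(F)F)=[CH:9]/Cl`. As drawn, from left to right, this step is an electrocyclic ring opening of a cyclobutenone to a vinylketene.

What does the reactant look like? It is a four-membered carbon ring, and its atoms run in the order C5, C6, C8, C9 and back to C5. C5 and C9 are neighbours in this ring, C8 stands across from C5, and C6 stands across from C9.

What sits on each of these carbons? C5 carries the carbonyl oxygen outside the ring. C6 carries one hydrogen and is joined to C8 by the double bond of the ring. C8 carries the difluoromethyl group. C9 carries chlorine and one hydrogen, and as drawn it is a stereocentre, with chlorine, hydrogen, C5 and C8 as its four neighbours.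

Which bond is lost? C5-C9 breaks, the bond between the carbonyl carbon and the carbon that bears chlorine. The four carbons then form an open chain, running C5, C6, C8, C9.

What becomes of the bonds of the ring that remain? C5-C6 rises to a double bond. C8-C9 rises to a double bond. C6-C8, the double bond of the ring, drops to a single bond.

Does anything join or leave? Nothing does: one molecule stands on each side, with the same atoms. The bonds inside the difluoromethyl group, the carbon-chlorine bond and the carbon-oxygen bond are drawn the same on both sides.

What is new in the product? The ring is gone. C5 now bears two double bonds, one to oxygen and one to C6, and C9 bears chlorine and one hydrogen at the end of a new double bond to C8.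

Counted from the minimum at the reactant end of the path; in this class one molecule passes through the saddle point; all at B3LYP-D3(BJ)/def2-SVP, geometries and harmonic frequencies too, as an ideal gas at 298.15 K and 1 atm. Added here are the changes in zero-point energy and thermal enthalpy and the entropy term, which is minus the temperature times the change in entropy. 21.3 kcal/mol in electronic energy, 19.5 kcal/mol in free energy: a correction of -1.8 kcal/mol. By itself the entropy term is -0.3 kcal/mol: on one molecule's way to the saddle point, translation and nearly all rotation stay as they were. 96 reactions of the class are counted: their median correction is -1.4 kcal/mol, and four of five run from -2.0 kcal/mol to -1.0 kcal/mol; here it lies inside that range. Among these reactions a correction of -1.4 kcal/mol brought the electronic barrier to the one in free energy, within a margin of 0.6 kcal/mol, in at least four cases in five. For this reaction the median correction gives 19.9 kcal/mol, the computed barrier 19.5 kcal/mol: a gap of 0.4 kcal/mol, inside the margin.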